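The forecaster worked from a drawing and a short list: the structures, the bonds that change, the level, the medium and what was asked. The drawing was this: `Fc1ccc(cc1)/[N:8]=[CH:4]/[C@H](NC(=O)C)CC(O)=O.[OH:7]C(=O)[C@@H]1CCC[N:10]1[C:5]1CCCC[CH:6]=1>>c1c(ccc([NH:8][C@H:4]([C@@H:6]2CCCC/[C:5]2=[N+:10]2/CCC[C@H]2C(=O)[O-:7])[C@H](NC(=O)C)CC(O)=O)c1)F`. It held no energy and no distance.

As drawn, the step is an addition of a proline enamine to an imine.

Read the drawing as a chemist would. The substrate carries the imine, with C4 double-bonded to N8 and a para-fluorophenyl group on N8. Next to C4 sits a carbon bearing the acetamido group and a side chain that ends in a carboxylic acid. The cyclohexanone proline enamine holds a six-membered carbon ring and a five-membered proline ring. In that molecule C5 is double-bonded to C6 and single-bonded to N10, and the acid on the proline ring has H7 on O7. C4-C6 forms, N8-H7 forms and H7-O7 breaks, while C4-N8 and C5-C6 drop from double to single bonds. In the product N10 is double-bonded to C5 and bears a formal positive charge, and the carboxylate on the proline ring bears the formal negative charge.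

The forecaster reasoned that charge separation would be the main difficulty in the gas phase. It thought the proton shift would offset this only partly. It expected the iminium and the carboxylate to stay close and stabilise each other. It also assumed that a strong contact from the acid to N8 would lower the energy of the paired reactants. It reasoned that the addition should be intramolecular in character once the partners lay together. The forecaster guessed a barrier from these points.

For the proton, the forecaster reasoned that N8 would grow much more basic as C4-C6 forms. It expected H7 to stand past the midpoint at the transition state. In the forecaster's view the imine nitrogen would be a better base than the carboxylate. It expected H7-O7 to be clearly stretched. It expected N8-H7 to be close to formed but longer than a normal bond.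

Now the calculation. Behind both geometries and energies stands OrbMol v2, which is a neural network potential. Values are gas-phase electronic energy, counted from the two partners' complex.

For the step as a whole the computation shows a reaction energy of -3.4 kcal/mol from one end of the path to the other. The climb itself comes out as a 16.4 kcal/mol barrier. The blind guess of 11.0 kcal/mol for the barrier lay 5.4 kcal/mol too low. Just one starting conformer and arrangement of the partners was followed.

Next comes the new carbon-carbon bond, with C4-C6 of length 2.38 Å at the saddle and C4-C6 measuring 1.59 Å at the product end of the path. The Wiberg bond orders stem from GFN2-xTB. The same bond carries a bond order of 0.27 for C4-C6 at the saddle. The neighbouring bonds carry a bond order of 1.44 for C5-C6, a bond order of 1.32 for N10-C5 and a bond order of 1.45 for C4-N8.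

Now the proton H7. Its two bonds carry a bond order of 0.09 for H7-O7 and a bond order of 0.80 for N8-H7. For the acid's bond the calculation finds an H7-O7 length of 0.99 Å at the start of the path, and then H7-O7 measuring 1.65 Å in the transition state. The guess of 1.30 Å for H7-O7 ended up 0.35 Å too short.

On the nitrogen side, the product shows an N8-H7 distance of 1.02 Å at the path's end, and the saddle point shows N8-H7 at 1.05 Å at the saddle. The forecast of 1.18 Å for N8-H7 lay 0.13 Å too long. The potential mimics ωB97M-V with def2-TZVPD. A correction fitted to DFT on steps of this kind lowered the energy of the saddle point by three tenths of a kcal/mol. The electronic energies contain no zero-point energy, while a hydrogen moves in this step. A hydrogen bond that is not drawn joins a hydrogen on nitrogen of the substrate to O7 at the transition state and at the end.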